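Student: In the reaction `C=C1[N:1](C)[C:9]1(N)[CH:4]=[C:2]=[O:8]>>C=C1[N:1](C)[C:2](=[O:8])[CH:4]=[C:9]1N`, where along the path does the nitrogen let go of one carbon and take hold of the other, and how high is the climb?

Tutor: Begin with what is drawn. In the reactant `C=C1[N:1](C)[C:9]1(N)[CH:4]=[C:2]=[O:8]` the nitrogen N1 sits in a three-membered ring. It carries a methyl group, and its ring neighbours are C9 and a carbon that bears an exocyclic methylene group. C9 carries an amino group and the side arm. That arm starts at C4, which holds one hydrogen, and continues through C2 to the oxygen O8 as a ketene. In the product `C=C1[N:1](C)[C:2](=[O:8])[CH:4]=[C:9]1N` the ring has five members, and C2 with its oxygen now stands next to N1.

Two bonds are redrawn at the nitrogen. N1-C2 forms. N1-C9 breaks. The reacting atoms N1, C9, C4 and C2 make up a ring of four atoms at the transition state, so the nitrogen moves across the arm from one end to the other.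

What would one expect from the structures alone? The forecaster reasoned that addition of a nitrogen to a ketene carbon should need little reorganisation, and that the oxygen could take up the charge. It therefore expected the new bond to the ketene carbon to come first, with the nitrogen briefly bonded to both carbons. The forecaster pictured the old ring bond giving way only afterwards, so that the path would run in two stages behind a single transition state. It expected this transition state to be early, since the small ring would release much on opening and the ketene carbon should be a ready target. The forecaster argued from the same grounds that the barrier should be low.

Now follow the path. Two conventions come in here: the charges are IAO charges and the bond orders are of Wiberg's kind, in the IAO basis, and what follows is electronic energy at B3LYP-D3(BJ)/def2-SVP in the gas phase wherever nothing else is named, with each barrier counted from the minimum at the reactant end of the path.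

Look at the two bonds of the nitrogen near the reactant end: 1% into the stretch of the path in which the bonds change, the electronic energy at B3LYP-D3(BJ)/def2-SVP in the gas phase stands at 3.5 kcal/mol above the minimum at the reactant end of the path; N1-C2 is 2.59 Å long (bond order 0.04), N1-C9 is 1.58 Å long (0.76).

Next, where is the top? The calculation gives the transition state lies at 25% of the stretch of the path in which the bonds change. On the position: the blind forecast that the transition state would be early holds: judged by how far the bond changes have come, the transition state is early. For the climb itself the calculation gives a barrier of 7.4 kcal/mol in electronic energy above the minimum at the reactant end of the path at B3LYP-D3(BJ)/def2-SVP in the gas phase. Beside it stands a barrier of 10.8 kcal/mol in electronic energy above the minimum at the reactant end of the path at ωB97M-V/def2-TZVP//B3LYP-D3(BJ)/def2-SVP in the gas phase. On the height: the blind forecast of 12.0 kcal/mol for the barrier in electronic energy above the minimum at the reactant end of the path at B3LYP-D3(BJ)/def2-SVP in the gas phase came out 4.6 kcal/mol too high.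

Which of the two bonds has come further at the top? The calculation says that at the transition state, N1-C2 is less advanced than N1-C9. The same question can be put to the whole path by asking where each bond passes the midpoint of its change. For the ring bond, N1-C9 reaches half of its change at 28% of the stretch of the path in which the bonds change. For the new bond, N1-C2 reaches half of its change at 70% of that stretch. On the sequence: the blind forecast that N1-C2 would change before N1-C9 along the path does not hold: along the path N1-C2 lags behind N1-C9. On the number of stages: the forecast that the path would run in two stages does not hold: along the path the bonds change in one stage.

Last, look at the same two distances and at the energy near the product end, where the five-membered ring is closing: 98% into the stretch of the path in which the bonds change, the electronic energy at B3LYP-D3(BJ)/def2-SVP in the gas phase stands at -41.1 kcal/mol above the minimum at the reactant end of the path; N1-C2 is 1.55 Å long (bond order 0.92), N1-C9 is 2.29 Å long (0.01).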